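`C1C[N+:9]([O-:1])=[CH:7]C1.C[C:6]([N+](=O)[O-])=[CH2:5]`

C7-C5 and O1-C6 are the two new bonds you have to form, and you can read them off this reaction: `C1C[N+:9]([O-:1])=[CH:7]C1.C[C:6]([N+](=O)[O-])=[CH2:5]>>C[C@@:6]1([N+](=O)[O-])[O:1][N:9]2CCC[C@H:7]2[CH2:5]1`. As drawn, from left to right, this step is a 1,3-dipolar cycloaddition of a nitrone to an alkene. What is the first molecule? You have a five-membered ring of N9, C7 and three methylene carbons; N9 bears the positive formal charge, O1 sits on it with the negative one, and N9 is double-bonded to C7, which carries one hydrogen. And the second molecule? C5 is a methylene end, double-bonded to C6, and C6 carries a methyl group and a nitro group. What happens to the two double bonds? C7-N9 drops to a single bond, and C5-C6 drops to a single bond. What do you get? C6, O1, N9, C7 and C5 make up a new five-membered ring, which shares N9 and C7 with the ring you started from. The product has stereocentres at C6 and C7. And the saddle point? There the reacting atoms form a ring of five atoms, and its shape is exo, with the nitro group as the reference group. Barriers are heights above the separated molecules; every barrier here is an electronic energy at B3LYP-D3(BJ)/def2-SVP; the structures are the gas-phase ones throughout, and a solvent model is laid on them in single-point calculations. For this step the calculation gives a barrier of 3.0 kcal/mol in a conductor-like polarizable continuum model of acetonitrile and of 2.4 kcal/mol in the SMD (solvation model based on density) continuum model of acetonitrile: a change of -0.6 kcal/mol. Among the steps counted for the class, 513 in all, the barrier shifts by a median of -0.6 kcal/mol, in eight of ten steps by -1.0 kcal/mol to -0.1 kcal/mol; this step is one of the counted; it lies within that span. When a further step of the class is taken up, take 0.6 kcal/mol off its barrier in the conductor-like model of acetonitrile to estimate the one in the SMD model of acetonitrile, in most cases within 0.5 kcal/mol, the farthest that the span runs from its median; the margin speaks of the shift alone and leaves open whether either model is right; the margin of this class is larger than half of its median shift (0.5 kcal/mol against 0.6 kcal/mol): in eight of ten counted steps the barrier shifts the same way, by -1.0 kcal/mol at one end and -0.1 kcal/mol at the other. For the step at hand, 3.0 kcal/mol less 0.6 kcal/mol gives 2.4 kcal/mol, the very value computed in the SMD model of acetonitrile, to the tenth; without the 0.6 kcal/mol of the rule the gap is 0.6 kcal/mol.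

How often such an estimate holds was counted on some computed cases of the class; for further cases it may hold less often.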